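Given the drawing `[N-:1]=[N+:5]=[N-:2].C[CH:3](C)[Cl:4]>>C[CH:3](C)[N:1]=[N+:5]=[N-:2].[Cl-:4]`, one would expect N1 to strike C3 from the side opposite Cl4. As drawn, from left to right, this step is a bimolecular nucleophilic substitution of an alkyl halide by an anion. Partner A is `[N-:1]=[N+:5]=[N-:2]`, which bears N1, N2 and N5, and partner B is `C[CH:3](C)[Cl:4]`, which bears C3 and Cl4. In partner A the three nitrogens form a chain with N5 in the middle, and N1 and N2 carry the negative formal charges while N5 carries the positive one. In partner B, C3 bears two methyl groups, a hydrogen and Cl4. As drawn, N1-C3 forms and C3-Cl4 breaks in the same step, and Cl4 leaves as the chloride ion.

The forecaster reasoned that the two methyl groups on C3 would impede the backside approach and raise the barrier. It reasoned that the same groups would support a partial positive charge on C3, and that the net effect would be moderate. The forecaster judged N1 a good nucleophile and chloride a decent leaving group. The forecaster argued that a polar continuum would solvate the free anion more strongly than the diffuse transition state, and it expected the complex of the two partners to sit below the separated molecules. The forecaster guessed one figure for the electronic barrier above that complex. The forecaster reasoned from ordinary single-bond lengths that each of the two bonds would be stretched beyond its single-bond value at the transition state. It assumed that the leaving chlorine would need a large stretch, and that C3 would be close to planar. The forecaster guessed one length for N1-C3 and one for C3-Cl4 on that ground. Bond making and bond breaking should both be partial and roughly balanced, and the forecaster concluded that the transition state would be central.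

Now the calculation takes over. The setting, unless another is named: electronic energy, ωB97M-V/def2-TZVP//B3LYP-D3(BJ)/ma-def2-SVP (with p functions on hydrogen), a conductor-like polarizable continuum model of acetonitrile, with a barrier measured from the complex of the two partners; the geometries were optimised in that medium too. The path has a single stage. The leaving group starts from C3-Cl4 at 1.87 Å at the reactant end of the path. The saddle point has C3-Cl4 at 2.54 Å at the transition state, and the forecast of 2.35 Å for C3-Cl4 was 0.19 Å too short. On the attacking side the optimised structure has N1-C3 at 2.42 Å, and the forecast of 2.10 Å for N1-C3 was 0.32 Å too short. The path closes with N1-C3 at 1.50 Å at the product end of the path.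

How far have the bonds come at the saddle point? The bond orders are of Wiberg's kind, in the IAO basis and the charges are IAO charges, at B3LYP-D3(BJ)/ma-def2-SVP (with p functions on hydrogen). The two bonds drawn as changing show an N1-C3 bond order of 0.20 at the transition state and a C3-Cl4 bond order of 0.32. Inside partner A the same structure has an N1-N5 bond order of 1.87 and an N5-N2 bond order of 1.98. N1-C3 has made 21% of its change in bond order, and C3-Cl4 has made 64% of its change in bond order. Bond making and bond breaking are thus less balanced than the forecaster expected, with breaking ahead. On average the two forming and breaking bonds stand at 43% of their change in bond order, and the calculation adds a synchronicity of 0.49 at the transition state. The blind forecast that the transition state would be central holds: this is a central transition state. At the transition state, N1-C3 is less advanced than C3-Cl4. Along the path C3-Cl4 changes before N1-C3.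

What passes between the two partners on the way there? Partner A has given up 0.23 e of charge at the transition state, and partner B has taken up 0.23 e of charge at the transition state. The frontier orbitals of the separate partners come next: the calculation places the HOMO of partner A at -5.6 eV at B3LYP-D3(BJ)/ma-def2-SVP (with p functions on hydrogen) and the LUMO of partner B at 0.1 eV at B3LYP-D3(BJ)/ma-def2-SVP (with p functions on hydrogen). The gap from the HOMO of partner A to the LUMO of partner B at B3LYP-D3(BJ)/ma-def2-SVP (with p functions on hydrogen), 5.6 eV, is smaller than the gap from the HOMO of partner B to the LUMO of partner A at B3LYP-D3(BJ)/ma-def2-SVP (with p functions on hydrogen), 9.6 eV.

What does the saddle point cost, and who pays? The electronic distortion energy of partner B at B3LYP-D3(BJ)/ma-def2-SVP (with p functions on hydrogen) in a conductor-like polarizable continuum model of acetonitrile, 21.4 kcal/mol, is larger than that of partner A, 0.2 kcal/mol. Against this cost stands an electronic interaction energy of -9.2 kcal/mol between the two distorted partners at the transition state at B3LYP-D3(BJ)/ma-def2-SVP (with p functions on hydrogen) in a conductor-like polarizable continuum model of acetonitrile. Two starting points enter here, and the first yields a barrier that comes to 14.6 kcal/mol in electronic energy above the complex of the two partners at B3LYP-D3(BJ)/ma-def2-SVP (with p functions on hydrogen) in a conductor-like polarizable continuum model of acetonitrile. The 0.2 kcal/mol of electronic energy to distort partner A, the 21.4 kcal/mol of electronic energy to distort partner B and the electronic interaction energy of -9.2 kcal/mol between them add up to the barrier of 12.4 kcal/mol in electronic energy above the separated molecules at B3LYP-D3(BJ)/ma-def2-SVP (with p functions on hydrogen) in a conductor-like polarizable continuum model of acetonitrile. One caution: in a basis of this size each partner borrows the other's basis functions once the two are close, which lowers the complex and the transition state by a few kcal/mol against the separated molecules (basis-set superposition). Over the whole step the calculation arrives at a reaction energy of -15.4 kcal/mol in electronic energy between the minima at the two ends of the path at ωB97M-V/def2-TZVP//B3LYP-D3(BJ)/ma-def2-SVP (with p functions on hydrogen) in a conductor-like polarizable continuum model of acetonitrile. The last question is the height of the climb from the complex across the functionals. Three of them bring a barrier that comes to 21.9 kcal/mol in electronic energy above the complex of the two partners at M06-2X/def2-TZVP//B3LYP-D3(BJ)/ma-def2-SVP (with p functions on hydrogen) in a conductor-like polarizable continuum model of acetonitrile, a barrier that comes to 20.6 kcal/mol in electronic energy above the complex of the two partners at PBE0-D3(BJ)/def2-TZVP//B3LYP-D3(BJ)/ma-def2-SVP (with p functions on hydrogen) in a conductor-like polarizable continuum model of acetonitrile and a barrier that comes to 22.2 kcal/mol in electronic energy above the complex of the two partners at ωB97X-D/def2-TZVP//B3LYP-D3(BJ)/ma-def2-SVP (with p functions on hydrogen) in a conductor-like polarizable continuum model of acetonitrile. The final one brings a barrier that comes to 21.5 kcal/mol in electronic energy above the complex of the two partners at ωB97M-V/def2-TZVP//B3LYP-D3(BJ)/ma-def2-SVP (with p functions on hydrogen) in a conductor-like polarizable continuum model of acetonitrile. The blind forecast of 23.0 kcal/mol for the barrier in electronic energy above the complex of the two partners at ωB97M-V/def2-TZVP//B3LYP-D3(BJ)/ma-def2-SVP (with p functions on hydrogen) in a conductor-like polarizable continuum model of acetonitrile was 1.5 kcal/mol too high, which counts as a hit.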